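Which groups sit on the reacting atoms? Take the step as drawn: `C/[N+:5]([CH2-:2])=[CH:8]/[C:4](C)=O.CO[CH:6]=[CH2:1]>>CO[C@@H:6]1[CH2:2][N:5](C)[C@H:8]([C:4](C)=O)[CH2:1]1`. The acetyl group sits on C8, which is double-bonded to N5. N5 also carries a methyl group and the formal positive charge, and its other neighbour, C2, is a methylene end with the formal negative charge. On the alkene the methoxy group sits on C6, and C1 is the bare methylene end. The new bonds are C8-C1 and C2-C6. The drawn product holds a five-membered ring with one nitrogen in it.

As drawn, from left to right, this step is a 1,3-dipolar cycloaddition of an azomethine ylide to an alkene.

What could be said of the energy before any calculation? One would expect the acetyl group on C8 to pull electron density toward that end of the dipole. The forecaster reasoned that the methoxy group on C6 would push density onto C1. It expected the pairing of these polar ends to lower the barrier of a reactive dipole. It expected the acetyl group to raise the barrier by stabilising the ylide ground state. The forecaster reasoned that two strong new bonds would make the step strongly downhill. It expected the lost acetyl conjugation to make the step less downhill than for an unstabilized ylide.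

A number means nothing until its terms are fixed, and here they are: unless the sentence names something else, read every energy as electronic energy at ωB97M-V/def2-TZVP on geometries from B3LYP-D3(BJ)/def2-SVP in the gas phase and every barrier as measured from the separated molecules.

How high is the saddle point, then? The calculation gives the step a 9.9 kcal/mol barrier at ωB97M-V/def2-TZVP//B3LYP-D3(BJ)/def2-SVP in the gas phase, in electronic energy, above the separated molecules. The blind forecast of 13.0 kcal/mol for the barrier in electronic energy above the separated molecules at ωB97M-V/def2-TZVP//B3LYP-D3(BJ)/def2-SVP in the gas phase came out 3.1 kcal/mol too high.

That figure treats the nuclei as standing still, and a sceptic asks what vibration does to it. Zero-point energy is the vibrational energy that a molecule retains in its lowest vibrational state. With this term the step carries an 11.3 kcal/mol barrier at ωB97M-V/def2-TZVP//B3LYP-D3(BJ)/def2-SVP in the gas phase, in electronic energy with zero-point energy, above the separated molecules. In the next kind of energy the same saddle point has a 10.6 kcal/mol barrier at ωB97M-V/def2-TZVP//B3LYP-D3(BJ)/def2-SVP in the gas phase, in enthalpy, above the separated molecules.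

What of free energy? The harmonic treatment brings a 24.4 kcal/mol barrier at ωB97M-V/def2-TZVP//B3LYP-D3(BJ)/def2-SVP in the gas phase, in free energy (harmonic, 1 atm), above the separated molecules. Treating the low modes differently brings a 24.7 kcal/mol barrier at ωB97M-V/def2-TZVP//B3LYP-D3(BJ)/def2-SVP in the gas phase, in free energy (low modes after Grimme, 1 atm), above the separated molecules. A change of standard state then leaves a 22.8 kcal/mol barrier at ωB97M-V/def2-TZVP//B3LYP-D3(BJ)/def2-SVP in the gas phase, in free energy (low modes after Grimme, 1 M), above the separated molecules.

From where should the count begin? A second zero exists at the reactant end of the path, where the two partners lie in a complex. The calculation assigns the saddle point a 16.0 kcal/mol barrier at ωB97M-V/def2-TZVP//B3LYP-D3(BJ)/def2-SVP in the gas phase, in electronic energy, above the complex of the two partners. In free energy this zero gives an 18.1 kcal/mol barrier at ωB97M-V/def2-TZVP//B3LYP-D3(BJ)/def2-SVP in the gas phase, in free energy (low modes after Grimme, 1 M), above the complex of the two partners. How far apart do the two zeros lie? Counted from the complex of the two partners the barrier in electronic energy at B3LYP-D3(BJ)/def2-SVP in the gas phase is 8.2 kcal/mol higher than counted from the separated molecules. One caution: in a basis of this size each partner borrows the other's basis functions once the two are close, which lowers the complex and the transition state by a few kcal/mol against the separated molecules (basis-set superposition).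

Where does the step lead? The two sides differ by a -53.9 kcal/mol reaction energy at ωB97M-V/def2-TZVP//B3LYP-D3(BJ)/def2-SVP in the gas phase, in electronic energy, between the separate, relaxed molecules of the two sides. The path itself spans a -39.5 kcal/mol reaction energy at ωB97M-V/def2-TZVP//B3LYP-D3(BJ)/def2-SVP in the gas phase, in electronic energy, between the minima at the two ends of the path. The geometry level shows a -31.0 kcal/mol reaction energy at B3LYP-D3(BJ)/def2-SVP in the gas phase, in electronic energy, between the minima at the two ends of the path. The blind forecast of -38.0 kcal/mol for the reaction energy in electronic energy between the separate, relaxed molecules of the two sides at ωB97M-V/def2-TZVP//B3LYP-D3(BJ)/def2-SVP in the gas phase came out 15.9 kcal/mol too high.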